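The bonds to track in `Brc1ccc([C:7]#[CH:5])cc1.C[B:6](Cl)[Cl:8]>>C[B:6](Cl)/[C:7](c1ccc(Br)cc1)=[CH:5]\[Cl:8]`: C7-B6 forms, C5-Cl8 forms and B6-Cl8 breaks. Reading the drawing, C7 carries the aryl ring with its bromine, C5 carries the terminal hydrogen, and boron keeps its methyl group and its second chlorine. The four atoms in play are C7, C5, B6 and Cl8. The step drawn here, read from left to right, is a haloboration of an alkyne, boron and the halogen adding to one side over four centres.

How high is the climb to the saddle point of this step? And once I have a number, which number is it, given that one saddle point can be quoted in several kinds of energy? How far apart do those quotes lie?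

Start from the bare electronic energy. For these notes, here the level is ωB97M-V/def2-TZVP//B3LYP-D3(BJ)/def2-SVP in the gas phase, energies are told in electronic energy and a barrier is measured from the separated molecules, save where something else is named. The starting number for the step is a barrier that comes to 20.6 kcal/mol in electronic energy above the separated molecules at ωB97M-V/def2-TZVP//B3LYP-D3(BJ)/def2-SVP in the gas phase.

Zero-point energy comes next, and the step has a barrier that comes to 21.3 kcal/mol in electronic energy with zero-point energy above the separated molecules at ωB97M-V/def2-TZVP//B3LYP-D3(BJ)/def2-SVP in the gas phase. Written as a shift, going from electronic energy to electronic energy with zero-point energy at B3LYP-D3(BJ)/def2-SVP in the gas phase moves the barrier, counted from the separated molecules, by 0.7 kcal/mol: the two values count as about the same. Enthalpy is the next stop, with a barrier that comes to 20.9 kcal/mol in enthalpy above the separated molecules at ωB97M-V/def2-TZVP//B3LYP-D3(BJ)/def2-SVP in the gas phase. As a shift, going from electronic energy to enthalpy at B3LYP-D3(BJ)/def2-SVP in the gas phase moves the barrier, counted from the separated molecules, by 0.3 kcal/mol: the two values count as about the same.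

Then free energy, taken harmonically, where the same saddle point carries a barrier that comes to 34.5 kcal/mol in free energy (harmonic, 1 atm) above the separated molecules at ωB97M-V/def2-TZVP//B3LYP-D3(BJ)/def2-SVP in the gas phase. Counted as a shift, going from electronic energy to free energy (harmonic, 1 atm) at B3LYP-D3(BJ)/def2-SVP in the gas phase raises the barrier, counted from the separated molecules, by 13.9 kcal/mol.

Now the soft vibrations. The treatment of low modes after Grimme gives each vibration an entropy between that of a harmonic oscillator and that of a free rotor, the softer the vibration the closer to the rotor, while zero-point energy and enthalpy stay harmonic. With it the step has a barrier that comes to 35.1 kcal/mol in free energy (low modes after Grimme, 1 atm) above the separated molecules at ωB97M-V/def2-TZVP//B3LYP-D3(BJ)/def2-SVP in the gas phase. As a shift, going from electronic energy to free energy (low modes after Grimme, 1 atm) at B3LYP-D3(BJ)/def2-SVP in the gas phase raises the barrier, counted from the separated molecules, by 14.5 kcal/mol.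

The standard state is the last switch. Harmonic free energy on the new standard state gives a barrier that comes to 32.6 kcal/mol in free energy (harmonic, 1 M) above the separated molecules at ωB97M-V/def2-TZVP//B3LYP-D3(BJ)/def2-SVP in the gas phase. In shift form, going from electronic energy to free energy (harmonic, 1 M) at B3LYP-D3(BJ)/def2-SVP in the gas phase raises the barrier, counted from the separated molecules, by 12.0 kcal/mol. With the low modes treated after Grimme, the step has a barrier that comes to 33.2 kcal/mol in free energy (low modes after Grimme, 1 M) above the separated molecules at ωB97M-V/def2-TZVP//B3LYP-D3(BJ)/def2-SVP in the gas phase. The matching shift: going from electronic energy to free energy (low modes after Grimme, 1 M) at B3LYP-D3(BJ)/def2-SVP in the gas phase raises the barrier, counted from the separated molecules, by 12.6 kcal/mol.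

What do other levels make of the same geometries? One set of structures, the saddle point and the minima on both sides as optimised at B3LYP-D3(BJ)/def2-SVP, gives a barrier in electronic energy above the separated molecules in the gas phase of 17.0 kcal/mol at B3LYP-D3(BJ)/def2-SVP, 22.8 kcal/mol at M06-2X/def2-TZVP, 19.2 kcal/mol at ωB97X-D/def2-SVP and 20.6 kcal/mol at ωB97M-V/def2-TZVP. Set against the geometry's own level, from B3LYP-D3(BJ)/def2-SVP to M06-2X/def2-TZVP//B3LYP-D3(BJ)/def2-SVP the barrier, counted from the separated molecules, rises by 5.8 kcal/mol; both barriers are in electronic energy in the gas phase. In the same comparison, from B3LYP-D3(BJ)/def2-SVP to ωB97X-D/def2-SVP//B3LYP-D3(BJ)/def2-SVP the barrier, counted from the separated molecules, rises by 2.2 kcal/mol; both barriers are in electronic energy in the gas phase.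

Where does the step lead? The step has a reaction energy of -8.7 kcal/mol in electronic energy between the minima at the two ends of the path at B3LYP-D3(BJ)/def2-SVP in the gas phase. It also shows a reaction energy of -7.6 kcal/mol in electronic energy between the minima at the two ends of the path at ωB97M-V/def2-TZVP//B3LYP-D3(BJ)/def2-SVP in the gas phase.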